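Which alkyne carbon ends up on the nitrone oxygen, and how high is the barrier each way?

Let us begin with the drawings. The nitrone is `C/[N+:1]([O-:3])=[CH:6]/c1ccccc1F`. N1 carries a methyl group and a formal positive charge, O3 sits on N1 with the formal negative charge, and C6, double-bonded to N1, carries one hydrogen and an ortho-fluorophenyl group. The alkyne is `FC(F)(F)OC[C:8]#[CH:5]`. C5 is a bare terminal carbon with one hydrogen, and C8 carries a methylene group joined to the trifluoromethoxy group.

The two ends of the nitrone can meet the two ends of the triple bond in two ways, and that is the fork. One way is drawn as `C/[N+:1]([O-:3])=[CH:6]/c1ccccc1F.FC(F)(F)OC[C:8]#[CH:5]>>C[N:1]1[O:3][CH:5]=[C:8](COC(F)(F)F)[C@H:6]1c1ccccc1F`. Here C6-C8 forms and O3-C5 forms, and the product `C[N:1]1[O:3][CH:5]=[C:8](COC(F)(F)F)[C@H:6]1c1ccccc1F` has the trifluoromethoxymethyl group on the ring carbon bonded to C6. This is the substituted carbon at carbon path. The other way is drawn as `C/[N+:1]([O-:3])=[CH:6]/c1ccccc1F.FC(F)(F)OC[C:8]#[CH:5]>>C[N:1]1[O:3][C:8](COC(F)(F)F)=[CH:5][C@@H:6]1c1ccccc1F`. Here C6-C5 forms and O3-C8 forms, and the product `C[N:1]1[O:3][C:8](COC(F)(F)F)=[CH:5][C@@H:6]1c1ccccc1F` has that group on the ring carbon bonded to O3. This is the substituted carbon at oxygen path. In both products C6-N1 has dropped to a single bond, and the triple bond between C5 and C8 has become a double bond. The ring has five members: N1, O3, C6 and the two former alkyne carbons.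

What would a forecaster expect from these drawings alone? The forecaster reasoned that the aryl group would make C6 the awkward end of the nitrone. It reasoned that bringing C8 and its group up against C6 should raise the barrier. It thought that the small oxygen O3 would be the more forgiving partner for C8. The forecaster assumed that the nitrone would act as the electron-rich partner, with C6 as its electrophilic site. The forecaster argued that the ether group should polarize the triple bond slightly, with C5 taking the accepting role, and it mistakenly thought that this would suit C6, whereas an accepting carbon suits the nitrone's nucleophilic end, O3. The forecaster expected that the substituted carbon at oxygen path would have the lower barrier, and it guessed a figure for the gap.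

Unless something else is named, an energy here is an electronic energy at ωB97M-V/def2-TZVP on geometries from B3LYP-D3(BJ)/def2-SVP in the gas phase and a barrier is counted from the separated molecules. On the ranking of the two paths, the blind forecast that the substituted carbon at oxygen path would have the lower barrier holds: the barrier in electronic energy above the separated molecules at ωB97M-V/def2-TZVP//B3LYP-D3(BJ)/def2-SVP in the gas phase on the substituted carbon at oxygen path, 11.3 kcal/mol, is lower than that on the substituted carbon at carbon path, 12.5 kcal/mol. As to the size of the gap, the blind forecast of 2.0 kcal/mol for the gap by which the substituted carbon at oxygen path would lie below the other, both barriers taken in electronic energy above the separated molecules at ωB97M-V/def2-TZVP//B3LYP-D3(BJ)/def2-SVP in the gas phase, came out 0.8 kcal/mol too large, which counts as a hit. The substituted carbon at oxygen path is favoured over the substituted carbon at carbon path, of the paths computed, and the barrier in electronic energy above the separated molecules at ωB97M-V/def2-TZVP//B3LYP-D3(BJ)/def2-SVP in the gas phase of the substituted carbon at carbon path lies 1.2 kcal/mol above that of the substituted carbon at oxygen path.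

Next, the two saddle points. At each transition state the reacting atoms form a ring of five atoms. By bond order is meant the Wiberg bond order in the IAO basis, at B3LYP-D3(BJ)/def2-SVP.

Start with the substituted carbon at carbon path, where the new bonds are C6-C8 and O3-C5. C6-C8 has covered 31% of the way to its product bond order at the transition state of the substituted carbon at carbon path, and O3-C5 has covered 35% of the way to its product bond order. At the transition state of the substituted carbon at carbon path, O3-C5 and C6-C8 are about equally far along.

Turn now to the substituted carbon at oxygen path, where the alkyne carbons have swapped partners and the new bonds are C6-C5 and O3-C8. C6-C5 has covered 36% of the way to its product bond order at the transition state of the substituted carbon at oxygen path, and O3-C8 has covered 30% of the way to its product bond order.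

Now set the two saddle points side by side. The transition state is early in both paths, and the two paths are about the same in the mean share of their change in bond order that the two forming bonds have made and the synchronicity, all at the transition state.

That leaves the two ring products at the end of each path. The reaction energy in electronic energy between the separate, relaxed molecules of the two sides at ωB97M-V/def2-TZVP//B3LYP-D3(BJ)/def2-SVP in the gas phase on the substituted carbon at oxygen path, -49.6 kcal/mol, and that on the substituted carbon at carbon path, -49.9 kcal/mol, are about the same.

The geometries come with barriers of their own as well, and the barrier in electronic energy above the separated molecules at B3LYP-D3(BJ)/def2-SVP in the gas phase on the substituted carbon at oxygen path, 7.7 kcal/mol, and that on the substituted carbon at carbon path, 7.4 kcal/mol, are about the same.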